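Question: for the step `[CH:8]#[N+:6][S-:3].c1coc([C:4]2=[CH:2]CCCC2)n1>>c1coc([C@@:4]23CCCC[C@@H:2]2[CH:8]=[N:6][S:3]3)n1`, what barrier and what reaction energy does each available level of theory give?

Two bonds have to be made, C8-C2 and S3-C4. C8 and S3 are the two ends of `[CH:8]#[N+:6][S-:3]`, with N6 between them, and C2 and C4 are the alkene carbons of `[CH:2]1=[C:4](c2ncco2)CCCC1`. C2-C4 drops to a single bond. C8-N6 is drawn triple on the left and double on the right. C4 carries the oxazole ring and C2 carries a hydrogen, and the product `[CH:8]1=[N:6][S:3][C@:4]2(c3ncco3)CCCC[C@H:2]12` holds a new five-membered ring containing sulfur and nitrogen, fused at C2-C4 to the six-membered carbon ring. The step drawn here, read from left to right, is a 1,3-dipolar cycloaddition of a nitrile sulfide to an alkene.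

The saddle point and the minima on both sides were optimised at B3LYP-D3(BJ)/def2-SVP, and every other level below is a single point on those geometries. How high does the saddle point stand at the geometry's own level? What does each other level give for the barrier and the reaction energy, and how far does its barrier lie from the first one?

Unless something else is named, an energy here is an electronic energy at B3LYP-D3(BJ)/def2-SVP in the gas phase, and a barrier is counted from the separated molecules. The calculation gives this step a barrier of 4.9 kcal/mol in electronic energy above the separated molecules at B3LYP-D3(BJ)/def2-SVP in the gas phase. Between the two sides of the step lies a reaction energy of -40.4 kcal/mol in electronic energy between the separate, relaxed molecules of the two sides at B3LYP-D3(BJ)/def2-SVP in the gas phase.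

Take the basis set next and keep the functional: that level is B3LYP-D3(BJ)/def2-TZVP. Here the step has a barrier of 7.8 kcal/mol in electronic energy above the separated molecules at B3LYP-D3(BJ)/def2-TZVP//B3LYP-D3(BJ)/def2-SVP in the gas phase. For the two sides there is a reaction energy of -36.9 kcal/mol in electronic energy between the separate, relaxed molecules of the two sides at B3LYP-D3(BJ)/def2-TZVP//B3LYP-D3(BJ)/def2-SVP in the gas phase. Set against B3LYP-D3(BJ)/def2-SVP, B3LYP-D3(BJ)/def2-TZVP//B3LYP-D3(BJ)/def2-SVP raises the barrier, counted from the separated molecules, by 2.8 kcal/mol, both in electronic energy in the gas phase.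

Now another functional on the original basis set, PBE0-D3(BJ)/def2-SVP. The saddle point now has a barrier of 4.4 kcal/mol in electronic energy above the separated molecules at PBE0-D3(BJ)/def2-SVP//B3LYP-D3(BJ)/def2-SVP in the gas phase. The two sides are separated by a reaction energy of -49.6 kcal/mol in electronic energy between the separate, relaxed molecules of the two sides at PBE0-D3(BJ)/def2-SVP//B3LYP-D3(BJ)/def2-SVP in the gas phase. Set against B3LYP-D3(BJ)/def2-SVP, PBE0-D3(BJ)/def2-SVP//B3LYP-D3(BJ)/def2-SVP moves the barrier, counted from the separated molecules, by 0.6 kcal/mol, which counts as about the same, both in electronic energy in the gas phase.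

A third functional on that basis set is ωB97X-D/def2-SVP. This step then shows a barrier of 9.6 kcal/mol in electronic energy above the separated molecules at ωB97X-D/def2-SVP//B3LYP-D3(BJ)/def2-SVP in the gas phase. Its two sides come with a reaction energy of -46.9 kcal/mol in electronic energy between the separate, relaxed molecules of the two sides at ωB97X-D/def2-SVP//B3LYP-D3(BJ)/def2-SVP in the gas phase. Set against B3LYP-D3(BJ)/def2-SVP, ωB97X-D/def2-SVP//B3LYP-D3(BJ)/def2-SVP raises the barrier, counted from the separated molecules, by 4.7 kcal/mol, both in electronic energy in the gas phase.

Two levels remain, each with a basis set of its own. The first of them is M06-2X/6-311+G(d,p). For the saddle point it yields a barrier of 10.3 kcal/mol in electronic energy above the separated molecules at M06-2X/6-311+G(d,p)//B3LYP-D3(BJ)/def2-SVP in the gas phase. The step as a whole has a reaction energy of -44.3 kcal/mol in electronic energy between the separate, relaxed molecules of the two sides at M06-2X/6-311+G(d,p)//B3LYP-D3(BJ)/def2-SVP in the gas phase. Set against B3LYP-D3(BJ)/def2-SVP, M06-2X/6-311+G(d,p)//B3LYP-D3(BJ)/def2-SVP raises the barrier, counted from the separated molecules, by 5.4 kcal/mol, both in electronic energy in the gas phase.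

The remaining one is ωB97M-V/def2-TZVP. On the same structures it yields a barrier of 10.9 kcal/mol in electronic energy above the separated molecules at ωB97M-V/def2-TZVP//B3LYP-D3(BJ)/def2-SVP in the gas phase. The whole step carries a reaction energy of -48.4 kcal/mol in electronic energy between the separate, relaxed molecules of the two sides at ωB97M-V/def2-TZVP//B3LYP-D3(BJ)/def2-SVP in the gas phase. Set against B3LYP-D3(BJ)/def2-SVP, ωB97M-V/def2-TZVP//B3LYP-D3(BJ)/def2-SVP raises the barrier, counted from the separated molecules, by 6.0 kcal/mol, both in electronic energy in the gas phase.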